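One bond has to be made and one broken in `c1ccc(-[c:5]2[cH:9][cH:11][c:4]([O:6][CH2:2][CH:1]=[CH2:10])[cH:8][cH:7]2)nc1>>c1ccc([C:5]2=[CH:9][C@@H:11]([CH2:10][CH:1]=[CH2:2])[C:4](=[O:6])[CH:8]=[CH:7]2)nc1`: C11-C10 forms and O6-C2 breaks. Read from the left, O6 links C4 of the central six-membered carbon ring to a three-carbon chain of C2, C1 and C10, and C10 is the terminal methylene of that chain. C11 stands next to C4 in the ring and carries a hydrogen. C5, across the ring from C4, carries the pyridine ring.

Which other bonds does the drawing change? C4-O6 rises to a double bond, so C4 becomes a carbonyl carbon. C2-C1 rises to a double bond and C1-C10 drops to a single bond, so the chain's double bond now stands at its other end. In the ring, C11-C4 and C11-C9 drop to single bonds, and C9-C5 and C7-C8 rise to double bonds. C11 then holds four single bonds: to C4, C9, C10 and its hydrogen. The carbon ring stays six-membered, and no atom leaves the molecule.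

What kind of step is this?

As drawn, from left to right, this step is a Claisen-type [3,3]-sigmatropic rearrangement of an allyl vinyl or allyl aryl ether, sulfide or amine.

How do the atoms stand at the saddle point? In the calculation, six of the ten labelled atoms form a ring there, in a chair shape, and a bond that changes lies outside it.

At which level was that structure found? The saddle point and the minima on both sides were optimised at B3LYP-D3(BJ)/def2-SVP in the gas phase, and every other level here is a single point on those geometries. Three questions stay open. What does going from the geometry's own level to each of the others do to the barrier? How high is the barrier at each level? What reaction energy does each level give?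

Unless something else is named, an energy here is an electronic energy at B3LYP-D3(BJ)/def2-SVP in the gas phase and a barrier is counted from the reactant at its lowest located minimum.

Take the levels one functional after another and, within a functional, one basis set after another. To begin, in electronic energy in the gas phase, the change from B3LYP-D3(BJ)/def2-SVP to B3LYP/6-31G(d)//B3LYP-D3(BJ)/def2-SVP raises the barrier, counted from the reactant at its lowest located minimum, by 1.3 kcal/mol. Next, on another functional, in electronic energy in the gas phase, the change from B3LYP-D3(BJ)/def2-SVP to M06-2X/6-31G(d)//B3LYP-D3(BJ)/def2-SVP raises the barrier, counted from the reactant at its lowest located minimum, by 7.4 kcal/mol. On that functional with another basis set, in electronic energy in the gas phase, the change from B3LYP-D3(BJ)/def2-SVP to M06-2X/def2-TZVP//B3LYP-D3(BJ)/def2-SVP raises the barrier, counted from the reactant at its lowest located minimum, by 7.2 kcal/mol. Last, with another functional on that same basis set, in electronic energy in the gas phase, the change from B3LYP-D3(BJ)/def2-SVP to ωB97X-D/def2-TZVP//B3LYP-D3(BJ)/def2-SVP raises the barrier, counted from the reactant at its lowest located minimum, by 5.8 kcal/mol.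

How high is the barrier itself for this breaking of O6-C2 and making of C11-C10? Level after level on the same structures (the saddle point and the minima on both sides, from B3LYP-D3(BJ)/def2-SVP), the barrier in electronic energy above the reactant at its lowest located minimum in the gas phase reads 34.6 kcal/mol at B3LYP-D3(BJ)/def2-SVP, 35.9 kcal/mol at B3LYP/6-31G(d), 42.0 kcal/mol at M06-2X/6-31G(d), 41.8 kcal/mol at M06-2X/def2-TZVP and 40.4 kcal/mol at ωB97X-D/def2-TZVP.

Now the reaction energies, for `C=CCOc1ccc(-c2ccccn2)cc1` going to `C=CC[C@@H]1C=C(c2ccccn2)C=CC1=O`. The geometry's own level gives a reaction energy of 10.7 kcal/mol at B3LYP-D3(BJ)/def2-SVP in the gas phase, in electronic energy, between the reactant and the product, each at its lowest located minimum. In the order of the shifts, next comes a reaction energy of 10.3 kcal/mol at B3LYP/6-31G(d)//B3LYP-D3(BJ)/def2-SVP in the gas phase, in electronic energy, between the reactant and the product, each at its lowest located minimum. On another functional there is a reaction energy of 12.2 kcal/mol at M06-2X/6-31G(d)//B3LYP-D3(BJ)/def2-SVP in the gas phase, in electronic energy, between the reactant and the product, each at its lowest located minimum, and with another basis set there is a reaction energy of 12.5 kcal/mol at M06-2X/def2-TZVP//B3LYP-D3(BJ)/def2-SVP in the gas phase, in electronic energy, between the reactant and the product, each at its lowest located minimum. The remaining level gives a reaction energy of 8.4 kcal/mol at ωB97X-D/def2-TZVP//B3LYP-D3(BJ)/def2-SVP in the gas phase, in electronic energy, between the reactant and the product, each at its lowest located minimum.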